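Start with what sits on the reacting atoms. The first molecule is `[CH:3]#[N+:8][CH2-:4]`, a chain of three heavy atoms: C3 carries one hydrogen and a triple bond to N8, N8 carries the formal positive charge, and C4 is a methylene end with the formal negative charge. No substituent stands on C3 or C4. The second molecule is `COC[C:2]#[CH:6]`. Its triple bond runs between C2 and C6. C6 carries a single hydrogen, and C2 carries the methoxymethyl group, whose ether oxygen stands one carbon away from the triple bond. That arm is the one group on the four carbons that must react, and it is what tells the two alkyne ends apart.

Each end of the first molecule has to bond to one end of the triple bond, so two ways of joining are open. Path 2 is drawn as `[CH:3]#[N+:8][CH2-:4].COC[C:2]#[CH:6]>>COC[C:2]1=[CH:6][CH2:4][N:8]=[CH:3]1`. Here C3-C2 and C4-C6 form, and the ether arm ends up on the ring carbon beside C3. Path 1 is drawn as `[CH:3]#[N+:8][CH2-:4].COC[C:2]#[CH:6]>>COC[C:2]1=[CH:6][CH:3]=[N:8][CH2:4]1`. Here C3-C6 and C4-C2 form, and the arm ends up on the ring carbon beside C4. Each product is a five-membered ring with one nitrogen in it, and the two products differ in where the arm stands.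

The forecaster reasoned, probably mistakenly, that the occupied orbital of the nitrile ylide would be concentrated on the carbanionic end C4; the usual picture of this ylide puts the larger coefficient on the nitrile carbon C3. From its probably mistaken premise, it reasoned that C3 would carry much less of that density. The forecaster thought that the methoxymethyl group would be an unremarkable influence on the triple bond. It thought that the empty orbital of the alkyne would have its larger coefficient on the terminal carbon C6. Path 2 would then join large coefficient to large and small to small, with C4 landing on C6. Path 1 would join C4 to the substituted C2, and on the same reasoning that pairing should be a mismatch. The forecaster argued that path 2 would also keep the ether arm beside the slender nitrile end, away from the methylene end that should bend most. The forecaster expected that path 2 would have the lower barrier.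

Here the level is ωB97M-V/def2-TZVP//B3LYP-D3(BJ)/def2-SVP in the gas phase, energies are told in electronic energy and a barrier is measured from the separated molecules, save where something else is named. The blind forecast that path 2 would have the lower barrier does not hold: the barrier in electronic energy above the separated molecules at ωB97M-V/def2-TZVP//B3LYP-D3(BJ)/def2-SVP in the gas phase on path 2, 6.9 kcal/mol, and that on path 1, 7.8 kcal/mol, are about the same. The barrier in electronic energy above the separated molecules at ωB97M-V/def2-TZVP//B3LYP-D3(BJ)/def2-SVP in the gas phase of path 1 and that of path 2 lie 0.9 kcal/mol apart, which counts as about the same. Path 2 and path 1 lie too close to name a winner.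

What do the two saddle points look like? By bond order is meant the Wiberg bond order in the IAO basis, by charge the IAO charge, at B3LYP-D3(BJ)/def2-SVP. The optimised structure for the first fork has C3-C2 at 2.46 Å and C4-C6 at 2.43 Å at the transition state of path 2. Turning to the other fork, C3-C6 at the transition state of path 1, 2.41 Å, is shorter than C4-C2, 2.51 Å. At the transition state of path 1, C3-C6 and C4-C2 are about equally far along. For the pair of structures, the transition state is early in both paths.

The charges on the four ring-forming carbons come next. On the hydrogen-bearing carbon of the first molecule, the charge on C3 at the transition state of path 2, -0.14 e, is more negative than that at the transition state of path 1, -0.11 e. The methylene end shows a charge of -0.22 e on C4 at the transition state of path 2, set beside a charge of -0.24 e on C4 at the transition state of path 1. The alkyne carbons of the first fork show a charge of -0.05 e on C2 at the transition state of path 2 and a charge of -0.27 e on C6. Those of the second fork show a charge of -0.10 e on C2 at the transition state of path 1 and a charge of -0.23 e on C6.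

Now the two ring products. The reaction energy in electronic energy between the separate, relaxed molecules of the two sides at ωB97M-V/def2-TZVP//B3LYP-D3(BJ)/def2-SVP in the gas phase on path 2, -96.3 kcal/mol, and that on path 1, -96.6 kcal/mol, are about the same. One last look at the barriers, with the method used for the geometries: the barrier in electronic energy above the separated molecules at B3LYP-D3(BJ)/def2-SVP in the gas phase on path 2, 4.7 kcal/mol, and that on path 1, 5.4 kcal/mol, are about the same.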